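Here is the reaction, as drawn: `BrC1([C@@](C(NCCCn2c[c:5]([Cl:2])nc2)=O)(C)C1)Br.[n-:9]1cccc1>>c1ccc[n:9]1-[c:5]1ncn(c1)CCCNC(=O)[C@@]1(C)C(C1)(Br)Br.[Cl-:2]`. The substrate holds a five-membered ring of two nitrogen atoms and three carbon atoms. One of those ring carbons is C5. It bears Cl2, and its two ring neighbours are a nitrogen atom and a carbon atom with one hydrogen. The other ring nitrogen carries a chain of three carbons, which runs to an amide group and on to a three-membered ring with two bromine atoms on one carbon. The pyrrolide is a five-membered ring with one nitrogen atom. That atom, N9, carries the formal negative charge. Between the two sides of the drawing, C5-N9 forms and C5-Cl2 breaks.

The step is an attack of an anionic nucleophile at a halogen-bearing aromatic carbon.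

What has to be known before anyone quotes a barrier for this step? Which kind of energy is meant? From where is it counted? How far apart do the answers lie for one and the same saddle point?

For a first number, gas-phase electronic energy is meant, counted from the isolated molecules, if nothing else is said. Energies and coordinates come from a neural network potential, OrbMol v2. How high is the saddle point in the bare count? This step has a barrier of 6.0 kcal/mol above the separate molecules, in electronic energy. The path began from one starting conformer.

Is electronic energy enough? The next kind to ask for is free energy, and that calls for a word on soft vibrations. In the treatment of low modes after Grimme, the entropy of each vibration lies between that of a harmonic oscillator and that of a free rotor, nearer the rotor the softer the vibration, while zero-point energy and enthalpy stay harmonic. With this treatment the step has a barrier of 20.2 kcal/mol above the separate molecules, in free energy (Grimme's treatment of low modes, 1 atm and 298 K). On the scale of free energy, the barrier from the isolated molecules is 14.2 kcal/mol higher than in electronic energy.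

Now the count itself: do the two partners stand apart at the zero, or does the zero lie at the minimum they form with each other? From the two partners' complex the electronic barrier is 40.0 kcal/mol higher than from the separate molecules. The step then has a barrier of 46.0 kcal/mol above the partners' complex, in electronic energy. Beside it stands a barrier of 46.0 kcal/mol above the partners' complex, in free energy.

And what lies beyond the saddle point? In the product C5 bears N9, and Cl2 is a chloride ion. The reaction has a reaction energy that comes to -37.0 kcal/mol from one end of the path to the other, with the products together as one complex (a count from the complex of the reactants, not from the separate molecules), in electronic energy. The potential was trained to match ωB97M-V in def2-TZVPD. A correction fitted to DFT on similar steps lowered the energy of the saddle point by three tenths of a kcal/mol. Not drawn is a hydrogen bond at the start, from a hydrogen on nitrogen of the substrate to N9.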